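A blind forecast of this step starts from the drawn structures, the bonds that change, the level, the medium and the question asked. The numbers of the calculation stay out of its sight. The step as drawn is `FC(F)(F)[C:7](=[NH:3])[O:5][CH2:4]/[CH:6]=[CH:2]\Cl>>FC(F)(F)[C:7]([NH:3][C@@H:2](Cl)[CH:6]=[CH2:4])=[O:5]`. The step drawn here, read from left to right, is a [3,3]-sigmatropic rearrangement of an allylic imidate to an amide (the Overman type).

In the reactant C7 bears the trifluoromethyl group, a double bond to N3 and a single bond to O5. O5 is joined to C4, C4 to C6, and C6 carries a double bond to C2, the carbon that bears the chlorine. Reading the two sides, N3-C2 forms and O5-C4 breaks. C7-O5 rises to a double bond and N3-C7 drops to a single bond. C4-C6 rises to a double bond and C6-C2 drops to a single bond.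

The forecaster reasoned that a new carbon-nitrogen single bond and a carbon-oxygen double bond should more than repay the loss of a carbon-oxygen single bond and a carbon-nitrogen double bond. The step should therefore release energy, and the transition state should not lie late. The forecaster argued that the trifluoromethyl group on C7 would pull electron density from the imidate carbon, and that this pull would weaken the donor character of the nitrogen and raise the barrier somewhat. The forecaster judged that the chlorine on C2 would make that terminus less nucleophilic-looking toward the developing bond, so that breaking at O5-C4 should run ahead of making at N3-C2, and that the forming bond should be the longer of the two. The forecaster concluded that these effects together would set the barrier and both distances. The transition state was expected to be central, midway between reactant and product.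

From here on, energies are given in electronic energy at ωB97X-D/def2-SVP//B3LYP-D3(BJ)/def2-SVP in the gas phase and a barrier is counted from the minimum at the reactant end of the path, unless something else is named. For this step the calculation arrives at a 42.0 kcal/mol barrier at ωB97X-D/def2-SVP//B3LYP-D3(BJ)/def2-SVP in the gas phase, in electronic energy, above the minimum at the reactant end of the path. The blind forecast of 27.0 kcal/mol for the barrier in electronic energy above the minimum at the reactant end of the path at ωB97X-D/def2-SVP//B3LYP-D3(BJ)/def2-SVP in the gas phase proved 15.0 kcal/mol too low. The step as a whole comes to a -16.3 kcal/mol reaction energy at ωB97X-D/def2-SVP//B3LYP-D3(BJ)/def2-SVP in the gas phase, in electronic energy, between the minima at the two ends of the path.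

The saddle point carries a single imaginary frequency of 446i cm-1, and its six reacting atoms form a ring in the chair shape. For the forming bond the structures along the path have N3-C2 measuring 1.43 Å at the product end of the path and N3-C2 measuring 2.20 Å at the transition state. The forecast of 2.20 Å for N3-C2 proved exactly right, which counts as a hit. The breaking bond shows O5-C4 measuring 1.44 Å at the reactant end of the path and O5-C4 measuring 2.01 Å at the transition state. The forecast of 2.02 Å for O5-C4 proved 0.01 Å too long, which counts as a hit.

What, then, does the saddle point look like in terms of bonding? The charges are IAO charges and the bond orders are of Wiberg's kind, in the IAO basis, at B3LYP-D3(BJ)/def2-SVP. The forming bond stands at a bond order of 0.30 for N3-C2 at the transition state, and the breaking bond at a bond order of 0.35 for O5-C4. Around C7 the computed structure has a bond order of 1.40 for C7-O5 and a bond order of 1.54 for N3-C7. In the allyl part it has a bond order of 1.45 for C4-C6 and a bond order of 1.46 for C6-C2. The atom beside the breaking bond carries a charge of -0.32 e on O5 at the reactant end of the path and a charge of -0.43 e on O5 at the transition state. The chlorine-bearing carbon carries a charge of -0.14 e on C2 at the reactant end of the path and a charge of -0.03 e on C2 at the transition state.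

Turning to the motion itself, of the stretching of the two forming and breaking bonds in the imaginary mode, N3-C2 makes up 53%. The path has a single stage, and along the path O5-C4 changes before N3-C2. At the transition state, O5-C4 is further along than N3-C2, with a synchronicity of 0.65 at the transition state. N3-C2 has made 30% of its change in bond order at the transition state, and O5-C4 has made 62% of its change in bond order. The two forming and breaking bonds have made 46% of their change in bond order on average. The blind forecast that the transition state would be central holds: this is a central transition state.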